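One molecule, `c1ccc([C:3]#[N+:2][CH2-:9])cc1`, bears a phenyl group on C3. From C3 the chain runs through N2 to C9, a methylene end with the formal negative charge, and N2 has the formal positive one. The other molecule, `C/[CH:6]=[CH:8]\C(F)(F)F`, has a double bond with one substituent on each carbon: a methyl group on C6 and a trifluoromethyl group on C8. C3 and C9 are the two ends of the three-atom chain, and C6 and C8 are the two ends of the double bond.

Which ends can join? Each end of the chain can meet either end of the double bond, and that gives two ways to close a ring. Path 1 joins C3 to C6 and C9 to C8: `c1ccc([C:3]#[N+:2][CH2-:9])cc1.C/[CH:6]=[CH:8]\C(F)(F)F>>C[C@H:6]1[C:3](c2ccccc2)=[N:2][CH2:9][C@H:8]1C(F)(F)F`. Path 2 joins C3 to C8 and C9 to C6: `c1ccc([C:3]#[N+:2][CH2-:9])cc1.C/[CH:6]=[CH:8]\C(F)(F)F>>C[C@@H:6]1[CH2:9][N:2]=[C:3](c2ccccc2)[C@@H:8]1C(F)(F)F`. Two bonds form on either path, and on both C6-C8 drops to a single bond and C3-N2 drops from a triple to a double bond. Either way the product is a five-membered ring that holds one carbon-nitrogen double bond. What differs is the placing of the substituents. In path 1 the methyl-bearing carbon is bonded to the phenyl-bearing carbon, and the trifluoromethyl-bearing carbon is bonded to the methylene carbon. In path 2 these partners are exchanged: the trifluoromethyl-bearing carbon is bonded to the phenyl-bearing carbon, and the methyl-bearing carbon to the methylene carbon.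

Which of the two should have the lower barrier? The forecaster reasoned that the dipole would attack through its filled orbital on the empty orbital of the alkene. The forecaster thought that C3 would be the most nucleophilic end of the dipole. It reasoned, probably mistakenly, that the pull of the trifluoromethyl group would leave C8 the more electron-poor alkene carbon; such a group usually leaves the far carbon, here C6, the more electron-poor one. It thought, probably also mistakenly, that the methyl group on C6 would push the large empty lobe toward C8; a methyl group tends to put that lobe on the carbon that bears it. From these premises the forecaster reasoned that orbital matching would pair C3 with C8. The forecaster judged that this electronic preference would outweigh the contact between the phenyl and trifluoromethyl groups. The forecaster expected that path 2 would have the lower barrier.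

The level is ωB97M-V/def2-TZVP//B3LYP-D3(BJ)/def2-SVP in the gas phase, the energies are given in electronic energy and a barrier is counted from the separated molecules, unless something else is named. For the barriers themselves, the blind forecast that path 2 would have the lower barrier does not hold: the barrier in electronic energy above the separated molecules at ωB97M-V/def2-TZVP//B3LYP-D3(BJ)/def2-SVP in the gas phase on path 2, 3.2 kcal/mol, and that on path 1, 2.2 kcal/mol, are about the same.

What do the two saddle points look like? Take path 1, where the phenyl-bearing carbon meets the methyl-bearing carbon. C3-C6 at the transition state of path 1, 2.37 Å, is shorter than C9-C8, 2.60 Å. The next question concerns the bonding itself. Bond orders are Wiberg bond orders in the IAO basis, at B3LYP-D3(BJ)/def2-SVP. C3-C6 stands at 25% of its change in bond order at the transition state of path 1, and C9-C8 stands at 20% of its change in bond order.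

Path 2 pairs the phenyl-bearing carbon with the trifluoromethyl-bearing carbon. C3-C8 at the transition state of path 2, 2.51 Å, is longer than C9-C6, 2.41 Å. C3-C8 stands at 20% of its change in bond order at the transition state of path 2, and C9-C6 stands at 25% of its change in bond order. At the transition state of path 2, C9-C6 and C3-C8 are about equally far along.

Where does each saddle point stand between the two ends of its path? The transition state is early in both paths.

How far apart do the two barriers lie? The barrier in electronic energy above the separated molecules at ωB97M-V/def2-TZVP//B3LYP-D3(BJ)/def2-SVP in the gas phase of path 1 and that of path 2 lie 1.0 kcal/mol apart, which counts as about the same. Path 1 and path 2 lie too close to name a winner.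

The two products differ in the placing of their substituents, and their energies can be set side by side. The reaction energy in electronic energy between the separate, relaxed molecules of the two sides at ωB97M-V/def2-TZVP//B3LYP-D3(BJ)/def2-SVP in the gas phase on path 2, -77.9 kcal/mol, is higher than that on path 1, -79.9 kcal/mol.

Last comes the same pair of barriers at the level used for the geometries. The barrier in electronic energy above the separated molecules at B3LYP-D3(BJ)/def2-SVP in the gas phase on path 2, -1.5 kcal/mol, and that on path 1, -1.6 kcal/mol, are about the same.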